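`C/[N:4]=[C:7](C1CC1)/[CH:8]=[C:6](/C)[O:5][C:9](C)=O>>C[N:4](/[C:7](C1CC1)=[CH:8]\[C:6](C)=[O:5])[C:9](C)=O`

`C/[N:4]=[CH:7]/[CH:8]=[C:6](/C)[O:5][C:9](C)=O>>C[N:4](/[CH:7]=[CH:8]\[C:6](C)=[O:5])[C:9](C)=O`

The two reactions drawn here belong to one class: read from left to right, each is a 1,5-shift of an acyl group from oxygen to nitrogen.

In both reactions the reacting skeleton is the open chain N4, C7, C8, C6, O5, with a methyl group on N4, a methyl group on C6 and an acetyl group on O5, whose carbonyl carbon is C9. N4 and C7 share a double bond, as do C8 and C6, and the single bond C7-C8 links these two double bonds. The new bond N4-C9 forms and the bond O5-C9 breaks, so the acetyl group passes from O5 to N4. Along the chain, N4-C7 drops to a single bond, C7-C8 rises to a double bond, C8-C6 drops to a single bond and C6-O5 rises to a double bond. The one group that is changed stands on C7: the hydrogen member carries a hydrogen atom there, and the cyclopropyl member carries a three-membered carbon ring joined through one ring carbon. C7 is next to N4, the atom that gains the acetyl group, and keeps the same three neighbours throughout. Each product is a ketone at C6 and an amide at N4, with the group on C7 still in place.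

Both levels use one set of geometries, optimised at B3LYP-D3(BJ)/def2-SVP; no lower barrier is named where the two lie within 1.0 kcal/mol; for either member a barrier is the height above the reactant at its lowest located minimum; electronic energy and the gas phase apply to every barrier here.

The cyclopropyl member comes to a barrier of 4.9 kcal/mol at B3LYP-D3(BJ)/def2-SVP, the hydrogen member to one of 8.2 kcal/mol; the cyclopropyl member's is the lower by 3.3 kcal/mol.

For the cyclopropyl member the barrier at ωB97M-V/def2-TZVP is 7.3 kcal/mol, for the hydrogen member it is 10.7 kcal/mol, a gap of 3.4 kcal/mol with the cyclopropyl member as the lower.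

Between B3LYP-D3(BJ)/def2-SVP and ωB97M-V/def2-TZVP the two barriers move by +2.4 kcal/mol (the cyclopropyl member) and +2.5 kcal/mol (the hydrogen member); taken as the hydrogen member's barrier less the cyclopropyl member's, the gap is +3.3 kcal/mol at B3LYP-D3(BJ)/def2-SVP and +3.4 kcal/mol at ωB97M-V/def2-TZVP, a move of 0.1 kcal/mol.

With 171 pairs of 150 reactions of this class counted, by size, the median move is 2.8 kcal/mol for a barrier and 0.5 kcal/mol for a gap, and eight gaps of ten move by 1.2 kcal/mol or less; where the gap is called at B3LYP-D3(BJ)/def2-SVP, in 104 pairs, the order holds at ωB97M-V/def2-TZVP in 94, turns in none and is too close to call in 10; the count takes in this pair too.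

Should a further pair of this class come up, carry the gap over from B3LYP-D3(BJ)/def2-SVP to ωB97M-V/def2-TZVP unchanged and allow 1.2 kcal/mol, which covers eight cases of ten; a single barrier is another matter: its median move, 2.8 kcal/mol, is at least twice the gap's, 0.5 kcal/mol; the 1.2 kcal/mol comes from the spread of the gaps' moves and says nothing of the error of either level.

This pair's own move of the gap, 0.1 kcal/mol, lies within the 1.2 kcal/mol that covers eight cases of ten; the order of the two holds, with the cyclopropyl member the lower at B3LYP-D3(BJ)/def2-SVP as at ωB97M-V/def2-TZVP.

How often such an estimate holds was counted on some computed cases of the class; for further cases it may hold less often.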